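`CC(=O)OC[C:6]#[C:3][CH2:1][O:5][S:7]C(C)C`

Look at the left side of the drawing. A methylene carrying an acetate ester sits on C6, which is one end of the triple bond C6-C3. The other end, C3, bears the methylene C1. C1 holds O5, O5 is bonded to S7, and S7 carries an isopropyl group.

The step as drawn is `CC(=O)OC[C:6]#[C:3][CH2:1][O:5][S:7]C(C)C>>CC(=O)OC[C:6](=[C:3]=[CH2:1])[S@@:7](C(C)C)=[O:5]`.

As drawn, from left to right, this step is a [2,3]-sigmatropic rearrangement of a propargylic sulfenate to an allenyl sulfoxide.

Reading the two sides against each other, C6-S7 is the new bond and C1-O5 is lost. C3-C1 rises to a double bond, and O5-S7 rises to a double bond. The triple bond C6-C3 becomes a double bond. The right side therefore has an allene running through C6, C3 and C1, with the sulfoxide sulfur S7 on C6.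

The saddle point and the minima on both sides were optimised at B3LYP-D3(BJ)/def2-SVP, and at the saddle point the reacting atoms form a ring of five atoms. Every other level is a single point on those geometries. How high is the barrier to this step? And how far does that figure differ from level to level on these structures?

The setting, unless another is named: electronic energy, B3LYP-D3(BJ)/def2-SVP, the gas phase, with a barrier measured from the reactant at its lowest located minimum.

The first two single points share a basis set. Set against B3LYP-D3(BJ)/def2-SVP, B3LYP/6-31G(d)//B3LYP-D3(BJ)/def2-SVP raises the barrier, counted from the reactant at its lowest located minimum, by 2.5 kcal/mol; both barriers are in electronic energy in the gas phase. Set against B3LYP-D3(BJ)/def2-SVP, B3LYP-D3(BJ)/6-31G(d)//B3LYP-D3(BJ)/def2-SVP lowers the barrier, counted from the reactant at its lowest located minimum, by 1.5 kcal/mol; both barriers are in electronic energy in the gas phase.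

The third keeps the functional of the second and changes the basis set. Set against B3LYP-D3(BJ)/def2-SVP, B3LYP-D3(BJ)/def2-TZVP//B3LYP-D3(BJ)/def2-SVP lowers the barrier, counted from the reactant at its lowest located minimum, by 4.7 kcal/mol; both barriers are in electronic energy in the gas phase.

The last two use a different functional, each with its own basis set. Set against B3LYP-D3(BJ)/def2-SVP, M06-2X/6-311+G(d,p)//B3LYP-D3(BJ)/def2-SVP raises the barrier, counted from the reactant at its lowest located minimum, by 4.7 kcal/mol; both barriers are in electronic energy in the gas phase. Set against B3LYP-D3(BJ)/def2-SVP, M06-2X/def2-TZVP//B3LYP-D3(BJ)/def2-SVP raises the barrier, counted from the reactant at its lowest located minimum, by 2.3 kcal/mol; both barriers are in electronic energy in the gas phase.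

And the barriers themselves, level by level? One set of structures, the saddle point and the minima on both sides as optimised at B3LYP-D3(BJ)/def2-SVP, gives a barrier in electronic energy above the reactant at its lowest located minimum in the gas phase of 20.9 kcal/mol at B3LYP-D3(BJ)/def2-SVP, 23.4 kcal/mol at B3LYP/6-31G(d), 19.4 kcal/mol at B3LYP-D3(BJ)/6-31G(d), 16.2 kcal/mol at B3LYP-D3(BJ)/def2-TZVP, 25.6 kcal/mol at M06-2X/6-311+G(d,p) and 23.2 kcal/mol at M06-2X/def2-TZVP.

Now the reaction energies, in the same order of levels. The geometry's own level assigns the step a 4.0 kcal/mol reaction energy in electronic energy between the reactant and the product, each at its lowest located minimum at B3LYP-D3(BJ)/def2-SVP in the gas phase. Next stand a 5.0 kcal/mol reaction energy in electronic energy between the reactant and the product, each at its lowest located minimum at B3LYP/6-31G(d)//B3LYP-D3(BJ)/def2-SVP in the gas phase and a 1.9 kcal/mol reaction energy in electronic energy between the reactant and the product, each at its lowest located minimum at B3LYP-D3(BJ)/6-31G(d)//B3LYP-D3(BJ)/def2-SVP in the gas phase. Then come a -6.7 kcal/mol reaction energy in electronic energy between the reactant and the product, each at its lowest located minimum at B3LYP-D3(BJ)/def2-TZVP//B3LYP-D3(BJ)/def2-SVP in the gas phase and a 6.6 kcal/mol reaction energy in electronic energy between the reactant and the product, each at its lowest located minimum at M06-2X/6-311+G(d,p)//B3LYP-D3(BJ)/def2-SVP in the gas phase. The last of the six is a -1.2 kcal/mol reaction energy in electronic energy between the reactant and the product, each at its lowest located minimum at M06-2X/def2-TZVP//B3LYP-D3(BJ)/def2-SVP in the gas phase.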